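Look at the step as drawn: `CO[C:5](=[O:9])[N-:1][N+:8]#[C:2]c1ccoc1>>CO[c:5]1[o:9][c:2](-c2ccoc2)[n:8][n:1]1`. On the left, N1 carries the negative charge and N8 the positive one, and N8 is triply bonded to C2. What sits on C2? A five-membered ring with one oxygen in it. N1 is bonded to C5, a carbonyl carbon with O9 as its carbonyl oxygen and a methoxy group as its other neighbour. What has to happen? C2-O9 forms, and C2, N8, N1, C5 and O9 make up the five-membered ring of the product. C5-O9 drops to a single bond, C2-N8 drops to a double bond, and N1-C5 rises to a double bond. As drawn, from left to right, this step is a ring closure of an N-acyl nitrile imine to a 1,3,4-oxadiazole. The ring closes through the carbonyl oxygen of the alkoxycarbonyl group on nitrogen, not through that group's alkoxy oxygen.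

The saddle point and the minima on both sides were optimised at B3LYP-D3(BJ)/def2-SVP, and every other level you meet here is a single point on those geometries. Two questions are open. How high is the barrier of this step? And how far does that number differ from level to level? The setting, unless another is named: electronic energy, B3LYP-D3(BJ)/def2-SVP, the gas phase; a barrier is measured from the reactant at its lowest located minimum.

Take the dispersion term first. At B3LYP-D3(BJ)/def2-SVP, in electronic energy, the D3(BJ) dispersion term lowers the barrier, counted from the reactant at its lowest located minimum, by 1.3 kcal/mol. What does another basis set do? Going from B3LYP-D3(BJ)/def2-SVP to B3LYP-D3(BJ)/def2-TZVP//B3LYP-D3(BJ)/def2-SVP, in electronic energy in the gas phase, moves the barrier, counted from the reactant at its lowest located minimum, by 0.7 kcal/mol, which counts as about the same. Next, you change the functional and keep the basis set you have just met. Going from B3LYP-D3(BJ)/def2-SVP to M06-2X/def2-TZVP//B3LYP-D3(BJ)/def2-SVP, in electronic energy in the gas phase, raises the barrier, counted from the reactant at its lowest located minimum, by 1.6 kcal/mol. Now a third functional, on the original basis set. Going from B3LYP-D3(BJ)/def2-SVP to PBE0-D3(BJ)/def2-SVP//B3LYP-D3(BJ)/def2-SVP, in electronic energy in the gas phase, moves the barrier, counted from the reactant at its lowest located minimum, by 0.6 kcal/mol, which counts as about the same. Another functional with another basis set closes the round. Going from B3LYP-D3(BJ)/def2-SVP to ωB97X-D/6-311+G(d,p)//B3LYP-D3(BJ)/def2-SVP, in electronic energy in the gas phase, moves the barrier, counted from the reactant at its lowest located minimum, by 1.0 kcal/mol, which counts as about the same.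

Those are the shifts. What are the barriers themselves? With the saddle point and the minima on both sides kept as optimised at B3LYP-D3(BJ)/def2-SVP, the barrier in electronic energy above the reactant at its lowest located minimum in the gas phase comes to 11.3 kcal/mol at B3LYP-D3(BJ)/def2-SVP, 12.6 kcal/mol at B3LYP/def2-SVP, 10.6 kcal/mol at B3LYP-D3(BJ)/def2-TZVP, 12.9 kcal/mol at M06-2X/def2-TZVP, 11.9 kcal/mol at PBE0-D3(BJ)/def2-SVP and 10.3 kcal/mol at ωB97X-D/6-311+G(d,p).

And the two ends of the step, reactant and product? Start from the level of the geometries, which gives a reaction energy of -22.3 kcal/mol at B3LYP-D3(BJ)/def2-SVP in the gas phase, in electronic energy, between the reactant and the product, each at its lowest located minimum. Take the other levels in the same order, and you begin with a reaction energy of -21.3 kcal/mol at B3LYP/def2-SVP//B3LYP-D3(BJ)/def2-SVP in the gas phase, in electronic energy, between the reactant and the product, each at its lowest located minimum. Beside it stands a reaction energy of -21.5 kcal/mol at B3LYP-D3(BJ)/def2-TZVP//B3LYP-D3(BJ)/def2-SVP in the gas phase, in electronic energy, between the reactant and the product, each at its lowest located minimum. Next comes a reaction energy of -28.0 kcal/mol at M06-2X/def2-TZVP//B3LYP-D3(BJ)/def2-SVP in the gas phase, in electronic energy, between the reactant and the product, each at its lowest located minimum. You then read a reaction energy of -26.3 kcal/mol at PBE0-D3(BJ)/def2-SVP//B3LYP-D3(BJ)/def2-SVP in the gas phase, in electronic energy, between the reactant and the product, each at its lowest located minimum. The round ends with a reaction energy of -27.4 kcal/mol at ωB97X-D/6-311+G(d,p)//B3LYP-D3(BJ)/def2-SVP in the gas phase, in electronic energy, between the reactant and the product, each at its lowest located minimum.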